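`[CH2:1]=[S+:4][O-:5].C[C:9](C)=[CH:2]c1cccnc1`

Start with what sits where. In the alkene, C9 carries two methyl groups and no hydrogen, while C2 carries one hydrogen and a pyridine ring, attached through a ring carbon that is not bonded to the ring nitrogen. In the other partner, C1 is a bare methylene end with two hydrogens, double-bonded to S4. S4 holds the formal positive charge and is joined to O5, which holds the formal negative charge. So C1, S4 and O5 make a chain with carbon at one end and oxygen at the other.

The reaction as drawn is `[CH2:1]=[S+:4][O-:5].C[C:9](C)=[CH:2]c1cccnc1>>C[C:9]1(C)[CH2:1][S:4][O:5][C@H:2]1c1cccnc1`.

As drawn, from left to right, this step is a 1,3-dipolar cycloaddition of a sulfine (a thiocarbonyl oxide) to an alkene.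

Two bonds form, C1-C9 and O5-C2. So the methylene end goes to the carbon with the two methyl groups, and the oxygen goes to the carbon with the pyridine ring. C1-S4 drops to a single bond, and C9-C2 drops to a single bond. The product is a ring of five atoms with sulfur and oxygen bonded to each other. Going round it from C9, the atoms are C1, S4, O5 and C2, and C2 is bonded back to C9. The methyl groups stay on C9 and the pyridine ring stays on C2, which is drawn as a stereocentre in the product.

The atoms are placed; now the numbers. What follows is electronic energy at B3LYP-D3(BJ)/def2-SVP in the gas phase wherever nothing else is named, with each barrier counted from the complex of the two partners. Likewise, bond orders are Wiberg bond orders in the IAO basis and charges are IAO charges.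

Where does the transition state lie? The transition state comes at 33% of the stretch of the path in which the bonds change, and judged by how far the bond changes have come, the transition state is early. The bonds to watch are C1-C9 and O5-C2: at 33% of the stretch of the path in which the bonds change the electronic energy at B3LYP-D3(BJ)/def2-SVP in the gas phase is 18.4 kcal/mol above the complex of the two partners, with C1-C9 at 2.12 Å (bond order 0.44), O5-C2 at 2.44 Å (0.21). As a barrier, the calculation gives an 18.4 kcal/mol barrier in electronic energy above the complex of the two partners at B3LYP-D3(BJ)/def2-SVP in the gas phase. Beside it stands a 27.6 kcal/mol barrier in electronic energy above the complex of the two partners at ωB97M-V/def2-TZVP//B3LYP-D3(BJ)/def2-SVP in the gas phase.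

Do C1-C9 and O5-C2 change together or one after the other? Along the path O5-C2 lags behind C1-C9. C1-C9 is half changed at 36% of the stretch of the path in which the bonds change, and O5-C2 is half changed at 64% of that stretch.

Then look at O5-C2 once more, beside C1-C9: at 74% of the stretch of the path in which the bonds change the electronic energy at B3LYP-D3(BJ)/def2-SVP in the gas phase is 1.0 kcal/mol below the complex of the two partners, with C1-C9 at 1.60 Å (bond order 0.93), O5-C2 at 1.99 Å (0.60).

The point at 74% of that stretch is not the path's end: its energy stands 34.9 kcal/mol above the minimum at the product end of the path. For the whole step the calculation gives a reaction energy in electronic energy between the minima at the two ends of the path at B3LYP-D3(BJ)/def2-SVP in the gas phase that comes to -35.9 kcal/mol. A basis as small as def2-SVP describes oxidised sulfur poorly. With the geometries unchanged, a better level, ωB97M-V/def2-TZVP, gives this step a reaction energy of -30.7 kcal/mol.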